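In `COc1ccc([C:4]#[N+:8][CH2-:2])cc1.CS[C:1]#[CH:3]>>COc1ccc([C:4]2=[N:8][CH2:2][C:1](SC)=[CH:3]2)cc1`, C4 of the nitrile ylide carries a para-methoxyphenyl group, and C1 of the alkyne carries a methylthio group through its sulfur. The step drawn here, read from left to right, is a 1,3-dipolar cycloaddition of a nitrile ylide to an alkyne. The ylide `[CH2-:2][N+:8]#[C:4]c1ccc(OC)cc1` presents a chain of three reacting atoms: C4, N8 and C2. C4 is triply bonded to N8, which bears the formal positive charge, and its only other neighbour is the aromatic ring, where the methoxy group stands para to C4. N8 is joined by a single bond to C2, a methylene carbon with the formal negative charge and two hydrogens. The alkyne `[CH:3]#[C:1]SC` is terminal: C3 bears one hydrogen beside its triple bond to C1, and C1 bears the sulfur, which in turn bears a methyl group. Two bonds form in this step. C4-C3 joins the aryl-bearing end of the ylide to the hydrogen-bearing carbon of the alkyne, and C2-C1 joins the methylene end of the ylide to the sulfur-bearing carbon. C3-C1, a triple bond in the alkyne, is drawn as a double bond in the product. New in `COc1ccc([C:4]2=[N:8][CH2:2][C:1](SC)=[CH:3]2)cc1` is a five-membered ring of C4, N8, C2, C1 and C3, with one nitrogen and no formal charges. In this ring C4 bears the aryl group and a double bond to N8, C2 bears its two hydrogens, C1 bears the methylthio group and C3 bears its hydrogen. Gas phase, electronic energies, barriers from the separated molecules; the geometries come from B3LYP-D3(BJ)/def2-SVP. From B3LYP/def2-SVP to B3LYP-D3(BJ)/def2-SVP this step's barrier goes from 7.9 kcal/mol to 2.0 kcal/mol: by -5.9 kcal/mol. That move has a median of -6.4 kcal/mol in its class (31 steps computed alike) and runs from -11.5 kcal/mol to -5.6 kcal/mol in eight of ten: this step lies inside that span. Add the class's median to a barrier at B3LYP/def2-SVP: in eight of ten or more of these steps the sum lay within 5.1 kcal/mol of the barrier at B3LYP-D3(BJ)/def2-SVP; on a next step of the class allow for as much. For this step too the sum came within the allowance: 1.5 kcal/mol, 0.5 kcal/mol from its barrier at B3LYP-D3(BJ)/def2-SVP; without the median added the miss is 5.9 kcal/mol; this step is one of the 31 steps counted.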